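`CC/[C:3](=[CH:4]\C)[O:2][B:8](C)C.[CH2:6]=[O:9]`

Which bonds form and break in the step below, and what reaction energy does the calculation give for it? The ring of atoms in which the bonds change has six members, O2, C3, C4, C6, O9 and B8, and the step is drawn as `CC/[C:3](=[CH:4]\C)[O:2][B:8](C)C.[CH2:6]=[O:9]>>CC[C:3]([C@H:4](C)[CH2:6][O:9][B:8](C)C)=[O:2]`. The step drawn here, read from left to right, is an aldol addition of a boron enolate to an aldehyde over a ring of six in which boron passes from the enolate's oxygen to the aldehyde's. On the left stand two molecules. One is a boron enolate, in which C3 and C4 share the double bond and O2 links C3 to B8. An ethyl group sits on C3, and the methyl group on C4 stands across the double bond from O2. Two methyl groups sit on B8. The other molecule is formaldehyde, whose C6 and O9 share a double bond and whose C6 bears two hydrogens. On the right stands one molecule, a ketone with O2 as its carbonyl oxygen and a chain that runs from C4 through C6 and O9 to B8. The new bonds are C4-C6 and B8-O9, and O2-B8 breaks. C3-O2 rises to a double bond. C4-C3 drops to a single bond, and O9-C6 drops to a single bond. On the right, C4 is drawn as a stereocentre and C6 is a methylene group. A single level serves throughout, B3LYP-D3(BJ)/def2-SVP in the gas phase, for geometries and harmonic frequencies too; in this class two molecules become one; for both reaction energies the reactant side's energy is taken off the product side's: a difference between the separate, relaxed molecules of the two sides. In electronic energy the reaction energy is -37.0 kcal/mol, with zero-point energy -32.4 kcal/mol: this step's correction comes to +4.6 kcal/mol. The correction is a change in zero-point energy, the energy that every vibration keeps even at absolute zero: one molecule made from two has more vibrations than the two had together. Over 22,029 computed steps of every class in which two molecules become one (up to 28 non-hydrogen atoms), the median of the corrections is +4.5 kcal/mol and four in five fall between +3.4 kcal/mol and +5.6 kcal/mol; for a step whose class is not counted, that gives: electronic reaction energy plus 4.5 kcal/mol, margin 1.1 kcal/mol. That margin comes from the classes counted, most of them cycloadditions, and holds less often outside them. Set apart as this class, 54 counted steps show a median correction of +4.2 kcal/mol, with +3.5 kcal/mol to +4.8 kcal/mol for four in five; the step told here stands inside that range. For a further step of the class: add 4.2 kcal/mol to its electronic reaction energy to obtain the one with zero-point energy; margin 0.7 kcal/mol, that range's farthest reach from its median; a margin here is on the correction alone, not on the reaction energy's own accuracy. Here the rule by the count of molecules yields -32.5 kcal/mol and the calculation -32.4 kcal/mol: a gap of 0.1 kcal/mol, inside that rule's margin of 1.1 kcal/mol. Worked with the class's median, -37.0 kcal/mol plus 4.2 kcal/mol comes to -32.8 kcal/mol, 0.4 kcal/mol from the computed -32.4 kcal/mol, inside the class's margin of 0.7 kcal/mol; here the coarser rule comes nearer.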